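Both reactions start from a four-carbon diene and the same aldehyde, `[O:5]=[CH:4]CF`, whose carbonyl carbon C4 carries a fluoromethyl group and whose carbonyl oxygen is O5. The methoxy member is drawn as `CO[C:7]([CH:6]=[CH2:3])=[CH2:2].FC[CH:4]=[O:5]>>CO[C:7]1=[CH:6][CH2:3][C@H:4](CF)[O:5][CH2:2]1`, and the bromo member as `Br[C:7]([CH:6]=[CH2:3])=[CH2:2].FC[CH:4]=[O:5]>>FC[C@H:4]1[CH2:3][CH:6]=[C:7](Br)[CH2:2][O:5]1`. The diene ends are C2 and C3. C3-C4 forms and C2-O5 forms, so the product holds a ring of six atoms. In that ring C6-C7 rises to a double bond, while C7-C2, C3-C6 and C4-O5 each drop to a single bond.

The one change is the group on C7: methoxy in one member, bromo in the other. C7 stands in neither forming bond. It sits next to C2, the diene end that must bond to O5.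

The forecaster reasoned that the methoxy group would push electron density into the diene and raise its highest occupied orbital. It reasoned that the largest coefficient of that orbital would sit at C2. A donor at C7 should then speed the addition to the carbonyl group. The forecaster thought bromine would withdraw density, lower that orbital and slow the reaction. The forecaster concluded that the methoxy member would have the lower barrier. It also guessed a size for the gap between the two barriers.

What follows is electronic energy at ωB97M-V/def2-TZVP on geometries from B3LYP-D3(BJ)/def2-SVP in the gas phase, with each barrier counted from the separated molecules, wherever nothing else is named. On the direction of the effect, the blind forecast that the methoxy member would have the lower barrier does not hold: the barrier in electronic energy above the separated molecules at ωB97M-V/def2-TZVP//B3LYP-D3(BJ)/def2-SVP in the gas phase for the bromo member, 23.3 kcal/mol, is lower than that for the methoxy member, 27.1 kcal/mol. The blind forecast of 5.0 kcal/mol for the gap by which the methoxy member would lie below the other, both barriers taken in electronic energy above the separated molecules at ωB97M-V/def2-TZVP//B3LYP-D3(BJ)/def2-SVP in the gas phase, came out 8.8 kcal/mol too large. Set side by side in the calculation, the barrier in electronic energy above the separated molecules at ωB97M-V/def2-TZVP//B3LYP-D3(BJ)/def2-SVP in the gas phase of the methoxy member lies 3.8 kcal/mol above that of the bromo member.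

Each transition state is endo. The bond orders are of Wiberg's kind, in the IAO basis, at B3LYP-D3(BJ)/def2-SVP. The group stands next to C2. The bond to ask about is C2-O5, and here the two members are about the same in the mean share of their change in bond order that the two forming bonds have made and the share of its change in bond order that C2-O5 has made, all at the transition state. At the other forming bond, the share of its change in bond order that C3-C4 has made at the transition state of the bromo member, 46%, is smaller than that at the transition state of the methoxy member, 52%. Within the methoxy member, at the transition state of the methoxy member, C3-C4 is further along than C2-O5. For the evenness of the bond changes, the synchronicity at the transition state of the methoxy member, 0.80, is smaller than that at the transition state of the bromo member, 0.89. As for the place of the saddle point on the path, the transition state is central in both members.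

The step ends in the ring as drawn, where the reaction energy in electronic energy between the separate, relaxed molecules of the two sides at ωB97M-V/def2-TZVP//B3LYP-D3(BJ)/def2-SVP in the gas phase for the methoxy member, -29.5 kcal/mol, is higher than that for the bromo member, -30.9 kcal/mol. The comparison closes with the method used for the geometries: the barrier in electronic energy above the separated molecules at B3LYP-D3(BJ)/def2-SVP in the gas phase for the bromo member, 17.0 kcal/mol, is lower than that for the methoxy member, 20.5 kcal/mol.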